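Start at the reactant end of the path, where no bond has begun to change; the step as drawn is `COC(=O)c1ccc([C:6]#[N+:8][CH-:5][C:2](C)=[CH2:3])cc1>>COC(=O)c1ccc([C:6]2=[N:8][CH:5]=[C:2](C)[CH2:3]2)cc1`. As drawn, from left to right, this step is a 1,5-electrocyclisation of a C-vinyl nitrile ylide.

Notes to self, walking along the reactant. The reacting part is an open chain of five heavy atoms, running C6, N8, C5, C2, C3. C6 is triple-bonded to N8 as drawn. N8 carries the formal plus charge. C5, joined to N8 by a single bond, carries the formal minus charge. C5 holds one hydrogen and is single-bonded to C2. C2 is double-bonded to C3, and C3 is a methylene end with two hydrogens. The two formal charges sit on neighbouring atoms, and the molecule as a whole is neutral.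

Now what hangs on that chain. C6 bears a benzene ring, and that ring carries a methyl ester group para to C6. C2 bears a methyl group. C5 and C3 bear only hydrogens. N8 has nothing on it beyond its two chain neighbours.

Then the change itself. C6-C3 forms, joining the two ends of the chain, so a ring closes. That is the one bond drawn as forming, and none is drawn as breaking. No atom comes or goes, and reactant and product are isomers.

The product has a five-membered ring with one nitrogen in it, and it carries no formal charges. The drawing rearranges around that ring. C6-N8 goes from triple to double. C2-C3 drops to a single bond. C5-C2 rises to a double bond. The hydrogens stay where they were: C3 still has two and C5 still has one. C3 is the one ring atom drawn with no double bond. C6 now has three neighbours: the benzene ring, N8 and C3. C2 also has three: the methyl group, C5 and C3.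

Two questions are left for this step. How far has C6-C3 come at the saddle point, and where does that put this step among others of its class?

At B3LYP-D3(BJ)/def2-SVP in the gas phase: electronic energies, counted from the minimum at the reactant end of the path; a bond's progress is the share made of its change in Wiberg bond order between the path's two ends. 11.1 kcal/mol up to the saddle point, -44.7 kcal/mol from end to end of the path. The saddle point has C6-C3 at 2.45 Å (bond order 0.31). At the saddle point the forming bond has come 25% of its way; its class, 73 steps computed alike, has a median of 25%, with eight of ten from 24% to 25%: this step lies at the upper edge of that span, within a point of its end. These steps split at their median reaction energy, -42.9 kcal/mol: the more downhill half has its saddle points at a median of 24%, the other half at 25%: within a point of each other: in this class the two halves do not part; this step is of the more downhill half. Three classes computed alike, in the order of their median reaction energies, each with that median and with the median of how far the bonds have come at its saddle points: this step's own class, 73 steps: -42.9 kcal/mol, 25%; 617 steps of the kind a hetero-Diels-Alder reaction of a diene with a heterodienophile: -15.4 kcal/mol, 43%; 35 steps of the kind a 1,5-shift of an acyl group from oxygen to nitrogen: -6.4 kcal/mol, 37%. In this step's class the bonds have come within one point of the class's median in eight of ten or more of the steps: so much to allow for on a next step of the class. On the same geometries the more reliable ωB97M-V/def2-TZVP gives this step a reaction energy of -52.2 kcal/mol. At ωB97M-V/def2-TZVP the median reaction energy for this step's class would be about -51 kcal/mol in place of -42.9 kcal/mol.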